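A forecaster meeting this step has the drawn structures, the bonds that change, the level, the medium and the question put to it. What it lacks is any energy, length, bond order or charge from the calculation. The step in view is `COC(=O)[CH:1]=[N+:4]=[N-:5].C[C:3](C(=O)C(F)(F)F)=[CH2:7]>>COC(=O)[C@@H:1]1[N:4]=[N:5][C@@:3](C)(C(=O)C(F)(F)F)[CH2:7]1`. As drawn, from left to right, this step is a 1,3-dipolar cycloaddition of a diazo compound to an alkene. Partner A is `COC(=O)[CH:1]=[N+:4]=[N-:5]`, which bears C1, N4 and N5, and partner B is `[CH2:7]=[C:3](C)C(=O)C(F)(F)F`, which bears C3 and C7.

The ester group stands on C1, which also bears one hydrogen and is bonded to N4, and N5 is the terminal nitrogen. C3 bears a methyl group and a trifluoroacetyl group and is doubly bonded to C7, the methylene end of the alkene. Two bonds form, C1-C7 and N5-C3, while C7-C3 drops to a single bond and C1-N4 drops to a single bond. The drawn product is a ring of five atoms, C1, N4, N5, C3 and C7, with a nitrogen-nitrogen double bond.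

From these groups the forecaster reasoned that C1 would be the nucleophilic end of the dipole. It reasoned that the trifluoromethyl ketone on C3 would polarize the double bond and make C7 the electrophilic end. The forecaster expected C1-C7 to be well advanced at the transition state and N5-C3 to trail it. The forecaster argued that N5-C3 should trail because the carbon end should be the stronger nucleophile and C3 would become a quaternary centre. Both distances were expected to stay long relative to the final bonds, so the transition state should sit early on the path. The forecaster reasoned that the trifluoromethyl ketone would lower the barrier relative to a simple alkene, and that the methyl group on C3 would work against it.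

The optimised saddle point has C1-C7 at 2.08 Å at the transition state. The forecast of 2.20 Å for C1-C7 came out 0.12 Å too long, which counts as a hit. For the second new bond, the same structure has N5-C3 at 2.40 Å. The forecast of 2.65 Å for N5-C3 came out 0.25 Å too long. The finished ring has C1-C7 at 1.53 Å at the product end of the path and N5-C3 at 1.51 Å.

The progress of these bonds needs a definition: bond orders are Wiberg bond orders in the IAO basis and charges are IAO charges, at B3LYP-D3(BJ)/def2-SVP. In the calculation, C1-C7 has made 44% of its change in bond order at the transition state, and N5-C3 has made 24% of its change in bond order. On average the two forming bonds stand at 34% of their change in bond order, with a synchronicity of 0.71 at the transition state. Among the bonds present in the reactants, the saddle point has C1-N4 with a bond order of 1.20 at the transition state, C7-C3 with a bond order of 1.44 and N4-N5 with a bond order of 2.36. The question of its place on the path remains: the blind forecast that the transition state would be early holds: the saddle point is early. Along the path the bonds change in one stage. Between the partners, partner A has given up 0.15 e of charge at the transition state, and partner B has taken up 0.15 e of charge at the transition state.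

Energies come next, and unless the sentence names something else, read every energy as electronic energy at ωB97M-V/def2-TZVP on geometries from B3LYP-D3(BJ)/def2-SVP in the gas phase and every barrier as measured from the separated molecules. For the frontier orbitals of the two partners, the gap from the HOMO of partner B to the LUMO of partner A at B3LYP-D3(BJ)/def2-SVP, 5.8 eV, is larger than the gap from the HOMO of partner A to the LUMO of partner B at B3LYP-D3(BJ)/def2-SVP, 4.4 eV. The step as a whole has a reaction energy that comes to -28.5 kcal/mol in electronic energy between the separate, relaxed molecules of the two sides at ωB97M-V/def2-TZVP//B3LYP-D3(BJ)/def2-SVP in the gas phase. Two continuum treatments of acetonitrile can be set beside the gas phase. The barrier, counted from the separated molecules, falls by 1.7 kcal/mol on the way from the gas phase into the SMD (solvation model based on density) continuum model of acetonitrile, at B3LYP-D3(BJ)/def2-SVP, in electronic energy. With the other treatment, the barrier, counted from the separated molecules, moves by 0.5 kcal/mol on the way from the gas phase into a conductor-like polarizable continuum model of acetonitrile, at B3LYP-D3(BJ)/def2-SVP, in electronic energy: the two values count as about the same. The height of the saddle point is the remaining question. On the geometries optimised at B3LYP-D3(BJ)/def2-SVP, the saddle point's and those of the minima on both sides, the barrier in electronic energy above the separated molecules in the gas phase comes to 7.7 kcal/mol at B3LYP-D3(BJ)/def2-SVP, 9.8 kcal/mol at M06-2X/6-31G(d), 6.8 kcal/mol at PBE0-D3(BJ)/def2-SVP, 10.3 kcal/mol at PBE0-D3(BJ)/def2-TZVP and 13.0 kcal/mol at ωB97M-V/def2-TZVP. The blind forecast of 13.5 kcal/mol for the barrier in electronic energy above the separated molecules at ωB97M-V/def2-TZVP//B3LYP-D3(BJ)/def2-SVP in the gas phase came out 0.5 kcal/mol too high, which counts as a hit.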